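How high is the barrier of this step, and what number does each level of theory give for it when the structures stay the same?

Start with what the drawing shows. In `C=N[N:2](C)[CH:5]=O`, N2 carries a methyl group, a formyl group through C5, and a second nitrogen that ends in a methylene group. The other partner, `[CH2:9]=[O:6]`, is a carbonyl group with two hydrogens on C9 and O6 double-bonded to that carbon. Now look at the product, `C=N[N:2](C)[CH2:9][O:6][CH:5]=O`. The formyl group sits on O6, and C9 stands between N2 and O6. So C9-N2 forms, C5-O6 forms, N2-C5 breaks, and C9-O6 drops to a single bond, all in the same step. At the saddle point, the reacting atoms form a ring of four atoms.

That saddle point and the minima on both sides were optimised at B3LYP-D3(BJ)/def2-SVP in gas phase. Every other level here is a single point on those structures. Two questions are open. How high is the barrier at the level of the optimisation? And what does each of the other levels give?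

Both questions need an energy. From here on, energies are given in electronic energy at B3LYP-D3(BJ)/def2-SVP in the gas phase, unless something else is named, and a barrier is counted from the separated molecules. The step itself comes out with a 29.2 kcal/mol barrier in electronic energy above the separated molecules at B3LYP-D3(BJ)/def2-SVP in the gas phase.

Now take the other levels one at a time. The nearest neighbour keeps the basis set and leaves out the dispersion term. Its single point gives a 34.9 kcal/mol barrier in electronic energy above the separated molecules at B3LYP/def2-SVP//B3LYP-D3(BJ)/def2-SVP in the gas phase. At B3LYP-D3(BJ)/def2-SVP, in electronic energy, the D3(BJ) dispersion term lowers the barrier, counted from the separated molecules, by 5.8 kcal/mol.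

Two further levels bring other functionals, and they share a basis set that differs from the one used so far. The first of them yields a 28.1 kcal/mol barrier in electronic energy above the separated molecules at M06-2X/def2-TZVP//B3LYP-D3(BJ)/def2-SVP in the gas phase. The second yields a 27.9 kcal/mol barrier in electronic energy above the separated molecules at ωB97M-V/def2-TZVP//B3LYP-D3(BJ)/def2-SVP in the gas phase. For this last level, going from B3LYP-D3(BJ)/def2-SVP to ωB97M-V/def2-TZVP//B3LYP-D3(BJ)/def2-SVP, in electronic energy in the gas phase, lowers the barrier, counted from the separated molecules, by 1.3 kcal/mol.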